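Start with what is drawn. One partner is `CC(C)(C)[C:6]#[N+:1][N-:4]C`, a three-atom chain of C6, N1 and N4. C6 carries a tert-butyl group, N1 in the middle carries no group and the positive charge, and N4 carries a methyl group and the negative charge. The other partner is `FC(F)[C:7]#[CH:3]`, a terminal alkyne. Its C7 carries a difluoromethyl group and its C3 carries a single hydrogen.

The two ends of the chain, C6 and N4, each have to bond to one alkyne carbon. That closes a five-membered ring with two nitrogens side by side, a pyrazole. The open question is which end meets which carbon, and two pairings can be drawn.

In `CC(C)(C)[C:6]#[N+:1][N-:4]C.FC(F)[C:7]#[CH:3]>>CC(C)(C)[c:6]1[n:1][n:4](C)[c:7](C(F)F)[cH:3]1`, C6-C3 forms and N4-C7 forms. The difluoromethyl group ends up on the ring carbon bonded to the methylated N4, and the ring hydrogen sits on C3 beside the tert-butyl carbon. This is the path called substituted carbon at nitrogen.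

In `CC(C)(C)[C:6]#[N+:1][N-:4]C.FC(F)[C:7]#[CH:3]>>CC(C)(C)[c:6]1[n:1][n:4](C)[cH:3][c:7]1C(F)F`, C6-C7 forms and N4-C3 forms. Now the difluoromethyl group stands on the ring carbon bonded to C6, and the ring hydrogen sits on C3 beside N4. This is the path called substituted carbon at carbon. The products, `Cn1nc(C(C)(C)C)cc1C(F)F` and `Cn1cc(C(F)F)c(C(C)(C)C)n1`, carry the same groups on the same ring, with the difluoromethyl group in a different place. A chemist planning this reaction has two isomers to think about.

The forecaster reasoned that C6 would be the nucleophilic end of the chain. The forecaster reasoned that the difluoromethyl group would pull electron density out of the triple bond. It reasoned that C3 would then be the electrophilic site and the better match for C6. That pairing would put C6 on C3 and N4 on C7. The forecaster argued that the tert-butyl group on C6 would press against the difluoromethyl group on C7 if C6-C7 formed. It thought that the difluoromethyl group would sit easier beside the small methyl on N4. The forecaster judged that the substituted carbon at carbon path would suffer on both counts. The forecaster expected that the substituted carbon at nitrogen path would have the lower barrier.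

Energies are given in electronic energy at ωB97M-V/def2-TZVP//B3LYP-D3(BJ)/def2-SVP in the gas phase and a barrier is counted from the separated molecules, unless something else is named. The blind forecast that the substituted carbon at nitrogen path would have the lower barrier does not hold: the barrier in electronic energy above the separated molecules at ωB97M-V/def2-TZVP//B3LYP-D3(BJ)/def2-SVP in the gas phase on the substituted carbon at carbon path, 2.2 kcal/mol, and that on the substituted carbon at nitrogen path, 1.8 kcal/mol, are about the same.

How wide is the gap between the two? The barrier in electronic energy above the separated molecules at ωB97M-V/def2-TZVP//B3LYP-D3(BJ)/def2-SVP in the gas phase of the substituted carbon at nitrogen path and that of the substituted carbon at carbon path lie 0.4 kcal/mol apart, which counts as about the same. The substituted carbon at nitrogen path and the substituted carbon at carbon path lie too close to name a winner.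

Now the transition states, where the reacting atoms form a ring of five atoms on both paths. Bond orders are Wiberg bond orders in the IAO basis, at B3LYP-D3(BJ)/def2-SVP. How far have the new bonds got at that point? The transition state is early in both paths.

Take the substituted carbon at nitrogen path, with its bonds C6-C3 and N4-C7. C6-C3 has covered 15% of the way to its product bond order at the transition state of the substituted carbon at nitrogen path, and N4-C7 has covered 12% of the way to its product bond order. C6-C3 and N4-C7 are about equally far along at the transition state of the substituted carbon at nitrogen path.

Now the substituted carbon at carbon path, with its bonds C6-C7 and N4-C3. C6-C7 has covered 14% of the way to its product bond order at the transition state of the substituted carbon at carbon path, and N4-C3 has covered 16% of the way to its product bond order. N4-C3 and C6-C7 are about equally far along at the transition state of the substituted carbon at carbon path.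

Setting the two paths side by side, the two paths are about the same in the mean share of their change in bond order that the two forming bonds have made and the synchronicity, all at the transition state.

With the ring closed and both new bonds in place, the two isomers can be compared. The reaction energy in electronic energy between the separate, relaxed molecules of the two sides at ωB97M-V/def2-TZVP//B3LYP-D3(BJ)/def2-SVP in the gas phase on the substituted carbon at carbon path, -118.5 kcal/mol, and that on the substituted carbon at nitrogen path, -118.3 kcal/mol, are about the same.

The energies from the geometry optimisation give a second look at the same two transition states, and there the barrier in electronic energy above the separated molecules at B3LYP-D3(BJ)/def2-SVP in the gas phase on the substituted carbon at carbon path, -2.2 kcal/mol, and that on the substituted carbon at nitrogen path, -2.2 kcal/mol, are about the same.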